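Which bonds have to be made and broken in `CC(C)[CH-:6][N+:1](C)(C)[CH2:7][CH3:3]>>[CH2:3]=[CH2:7].CC(C)[CH2:6][N:1](C)C`? H3-C6 has to form, H3-C3 and C7-N1 have to break, and C3-C7 rises to a double bond. Each of those claims can be checked against the drawing. C6 bears the formal negative charge and an isopropyl group; N1 bears the formal positive charge, two methyl groups, C6 and C7; H3 stands on C3, the end carbon of the ethyl group. As drawn, from left to right, this step is an alpha',beta elimination of a free ammonium ylide over five centres, the ylide carbon taking the beta hydrogen, giving an alkene and a tertiary amine.

None of that gives a height. A sceptic asks next where any number comes from. The saddle point and the minima on both sides were optimised at B3LYP-D3(BJ)/def2-SVP in gas phase, and each further level is a single point on those structures. Three things stay open. What does a change of level do to the barrier? How high is the barrier at each level? And what is the reaction energy at each? Energies are given in electronic energy at B3LYP-D3(BJ)/def2-SVP in the gas phase, unless something else is named, and a barrier is counted from the reactant at its lowest located minimum.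

The levels have to be tested one at a time, each on its own terms. Begin with B3LYP/6-31G(d), and ask what the change does. In electronic energy in the gas phase, the change from B3LYP-D3(BJ)/def2-SVP to B3LYP/6-31G(d)//B3LYP-D3(BJ)/def2-SVP moves the barrier, counted from the reactant at its lowest located minimum, by 0.9 kcal/mol, which counts as about the same. The same test applies to the next level, M06-2X/6-311+G(d,p). In electronic energy in the gas phase, the change from B3LYP-D3(BJ)/def2-SVP to M06-2X/6-311+G(d,p)//B3LYP-D3(BJ)/def2-SVP raises the barrier, counted from the reactant at its lowest located minimum, by 5.9 kcal/mol. The third level to test is PBE0-D3(BJ)/def2-TZVP. In electronic energy in the gas phase, the change from B3LYP-D3(BJ)/def2-SVP to PBE0-D3(BJ)/def2-TZVP//B3LYP-D3(BJ)/def2-SVP raises the barrier, counted from the reactant at its lowest located minimum, by 2.1 kcal/mol.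

A shift is a difference, and a difference leaves the height itself unknown. So the barriers have to be stated, in the same order of levels, starting from the geometry's own level. There the calculation finds a barrier in electronic energy above the reactant at its lowest located minimum at B3LYP-D3(BJ)/def2-SVP in the gas phase that comes to 8.6 kcal/mol. Next comes a barrier in electronic energy above the reactant at its lowest located minimum at B3LYP/6-31G(d)//B3LYP-D3(BJ)/def2-SVP in the gas phase that comes to 9.5 kcal/mol. Then there is a barrier in electronic energy above the reactant at its lowest located minimum at M06-2X/6-311+G(d,p)//B3LYP-D3(BJ)/def2-SVP in the gas phase that comes to 14.5 kcal/mol. The third single point brings a barrier in electronic energy above the reactant at its lowest located minimum at PBE0-D3(BJ)/def2-TZVP//B3LYP-D3(BJ)/def2-SVP in the gas phase that comes to 10.7 kcal/mol.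

One account is still unsettled: what is the balance between the ylide and the separated products `C=C` and `CC(C)CN(C)C`? The calculation arrives at a reaction energy of -41.7 kcal/mol in electronic energy between the separate, relaxed molecules of the two sides at B3LYP-D3(BJ)/def2-SVP in the gas phase. Next comes a reaction energy of -48.6 kcal/mol in electronic energy between the separate, relaxed molecules of the two sides at B3LYP/6-31G(d)//B3LYP-D3(BJ)/def2-SVP in the gas phase. Then there is a reaction energy of -37.6 kcal/mol in electronic energy between the separate, relaxed molecules of the two sides at M06-2X/6-311+G(d,p)//B3LYP-D3(BJ)/def2-SVP in the gas phase. The third single point brings a reaction energy of -38.4 kcal/mol in electronic energy between the separate, relaxed molecules of the two sides at PBE0-D3(BJ)/def2-TZVP//B3LYP-D3(BJ)/def2-SVP in the gas phase.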